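A methyl ester group and a hydrogen sit on the two ring carbons of the azine, and a methyl group and a trifluoromethyl group sit on the two alkyne carbons, in `COC(=O)[c:3]1[n:5][n:2][cH:4][n:10][n:9]1.C[C:1]#[C:11]C(F)(F)F>>COC(=O)[C@:3]12[N:5]=[N:2][C@H:4]([N:10]=[N:9]1)[C:1](C)=[C:11]2C(F)(F)F`. As drawn, from left to right, this step is a Diels-Alder reaction of an azine with an alkyne. One molecule on the left is a six-membered ring of four nitrogen atoms and two carbon atoms: C3 carries the methyl ester group, C4 carries the hydrogen, and the two stand opposite each other, with two nitrogen atoms between them on each side. The other molecule is an open chain of four carbon atoms with the triple bond C11-C1 at its centre; C1 carries the methyl group and C11 the trifluoromethyl group. The right side holds one molecule, a bicyclic compound with C3 and C4 as its bridgeheads, linked by three bridges of two atoms each: N5 and N2, N9 and N10, C11 and C1. Two bonds form: C3-C11 forms between the carbon with the ester group and the carbon with the trifluoromethyl group, and C4-C1 forms between the carbon with the hydrogen and the carbon with the methyl group. No connection between atoms is lost. Each of C3-N5, C3-N9, N2-C4 and N10-C4 drops to a single bond. Each of N5-N2 and N9-N10 rises to a double bond. C11-C1 is a double bond on the product side. Both reaction energies are taken between the separate, relaxed molecules of the two sides, the reactant side's energy being taken off the product side's; a single level serves throughout, B3LYP-D3(BJ)/def2-SVP in the gas phase, for geometries and harmonic frequencies too; in this class two molecules become one. This step has an electronic reaction energy of -41.5 kcal/mol; with zero-point energy it stands at -38.6 kcal/mol: a correction of +2.9 kcal/mol. Joining two molecules into one turns part of their free motion into vibrations; each vibration holds zero-point energy even at absolute zero, and the product side carries more of that energy: the surplus is the correction. Leaving the class aside and counting all 30,156 computed steps in which two molecules become one, none larger than 28 non-hydrogen atoms, the middle one of the corrections is +4.5 kcal/mol; four in five stay between +3.4 kcal/mol and +5.6 kcal/mol; where no class is known, the rule by the count of molecules serves: add 4.5 kcal/mol to the electronic reaction energy and keep a margin of 1.1 kcal/mol. That count is mostly of cycloadditions, though, and a whole class of any kind can lie outside its margin. +3.5 kcal/mol is the median correction of 182 counted steps of this one class; four in five of them lie from +3.0 kcal/mol to +3.9 kcal/mol; this step's own correction lies under that range. For a further step of the class: add 3.5 kcal/mol to its electronic reaction energy to obtain the one with zero-point energy; margin 0.5 kcal/mol, and at least four in five of the counted corrections lie that near the median; it is the correction's spread that the margin measures: how accurate the reaction energy is at this level is another matter. Worked on this step, the rule by the count of molecules gives -37.0 kcal/mol; the calculation has -38.6 kcal/mol; the two lie 1.6 kcal/mol apart, outside the count's margin of 1.1 kcal/mol. By the class's rule the estimate is -41.5 kcal/mol plus 3.5 kcal/mol, or -38.0 kcal/mol: a gap of 0.6 kcal/mol to the computed -38.6 kcal/mol, outside that rule's margin of 0.5 kcal/mol; the nearer estimate is the class's.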